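The reactant `C[C:7](=O)[CH:9](C)[CH2:1][C:8](C)(N)[OH:4]` carries two functional ends on a short carbon chain. C8 bears a methyl group, an amino group and the hydroxyl group whose oxygen is O4 and whose hydrogen is H4. C8 is joined to the methylene carbon C1, which is joined to C9. C9 carries a methyl group and the acetyl group, whose carbonyl carbon is C7. The products are `C[C:8](N)=[O:4]`, `[CH2:1]=[CH:9]C` and `C[CH:7]=O`. Reading reactant against products shows what has to happen. The bond C7-H4 forms. The bonds O4-H4, C8-C1 and C9-C7 break. C8-O4 rises to a double bond, and C9-C1 rises to a double bond. The six reacting atoms H4, O4, C8, C1, C9 and C7 close a ring at the transition state.

From the structures alone, the forecaster reasoned that moving a hydrogen from oxygen to a carbonyl carbon is a demanding motion, since C7 would have to accept it while its own bond to C9 is leaving. It reasoned further that the amino group on C8 should assist the cleavage of C8-C1, so that the barrier would come out below that of a plain retro-ene reaction. On the sequence, the forecaster pictured the heavy atoms moving first: C8-C1 would lengthen, electron density would pass through C9 and loosen C9-C7, and only then would C7 pull H4 away from O4. The forecaster concluded that C9-C7 would change before O4-H4. Because the carbon-carbon cleavage should be far along when the hydrogen moves, the forecaster expected a late transition state. It also expected a path in two stages through a single saddle point, carbon-carbon cleavage and then the hydrogen shift.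

Two conventions are needed to follow the computed path. For the energies, unless something else is named, an energy here is an electronic energy at B3LYP-D3(BJ)/def2-SVP in the gas phase, and a barrier is counted from the minimum at the reactant end of the path. For the electronic structure, the charges are IAO charges and the bond orders are of Wiberg's kind, in the IAO basis.

The place to look in the middle of the path is the pair of carbon-carbon bonds set against the two bonds to H4: 51% into the stretch of the path in which the bonds change, the electronic energy at B3LYP-D3(BJ)/def2-SVP in the gas phase stands at 74.4 kcal/mol above the minimum at the reactant end of the path; C7-H4 is 1.59 Å long (bond order 0.19), O4-H4 is 1.02 Å long (0.66), C8-C1 is 2.13 Å long (0.51), C9-C7 is 2.15 Å long (0.47). A little further on lies the top of the profile, where the calculation finds a barrier of 76.8 kcal/mol in electronic energy above the minimum at the reactant end of the path at B3LYP-D3(BJ)/def2-SVP in the gas phase. A single-point energy on the same geometry gives a barrier of 88.8 kcal/mol in electronic energy above the minimum at the reactant end of the path at ωB97M-V/def2-TZVP//B3LYP-D3(BJ)/def2-SVP in the gas phase. As to the height, the blind forecast of 42.0 kcal/mol for the barrier in electronic energy above the minimum at the reactant end of the path at B3LYP-D3(BJ)/def2-SVP in the gas phase was 34.8 kcal/mol too low.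

Where on the path does this saddle point lie? The transition state comes at 58% of the stretch of the path in which the bonds change. The blind forecast that the transition state would be late does not hold: judged by how far the bond changes have come, the transition state is central.

How do the four bonds stand relative to one another? The markers along the path say that C9-C7 reaches half of its change at 50% of the stretch of the path in which the bonds change and that O4-H4 reaches half of its change at 61% of that stretch. At the saddle point itself, at the transition state, C9-C7 is further along than O4-H4. For the order of these two bonds, the blind forecast that C9-C7 would change before O4-H4 along the path has the numbers leaning in its favour: they put C9-C7 ahead, though not by enough on every measure for a firm call. Concerning the number of stages, the forecast that the path would run in two stages does not hold: the path runs in one stage.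

What remains to inspect is the product end, where the three fragments and the place of H4 can be read off: 98% into the stretch of the path in which the bonds change, the electronic energy at B3LYP-D3(BJ)/def2-SVP in the gas phase stands at 41.1 kcal/mol above the minimum at the reactant end of the path; C7-H4 is 1.09 Å long (bond order 0.83), O4-H4 is 1.68 Å long (0.07), C8-C1 is 2.50 Å long (0.04), C9-C7 is 2.45 Å long (0.04).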